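`[F:6][C:8][F:5].CC(C)(c1c(F)c(F)c(F)c(F)c1F)[C:1]#[CH:4]`

Bonds to make: C8-C4 and C8-C1, in `[F:6][C:8][F:5].CC(C)(c1c(F)c(F)c(F)c(F)c1F)[C:1]#[CH:4]>>CC(C)(c1c(F)c(F)c(F)c(F)c1F)[C:1]1=[CH:4][C@:8]1([F:6])[F:5]`. Bonds to break outright: none, and C4-C1 is drawn triple on the left and double on the right. The step drawn here, read from left to right, is an addition of a singlet carbene to an alkyne (a cyclopropene forms).

Left side, two separate molecules. `[F:6][C:8][F:5]` is difluorocarbene: C8 is a neutral carbon with two neighbours, F5 and F6, and nothing else bonded to it. `[CH:4]#[C:1]C(C)(C)c1c(F)c(F)c(F)c(F)c1F` is a terminal alkyne. C4 is its end carbon and carries one hydrogen. C1 is the inner alkyne carbon, and its remaining neighbour is a carbon that bears two methyl groups and a pentafluorophenyl ring. That aryl ring is a benzene ring with fluorine on all five open positions: the two ortho, the two meta and the para.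

Right side, one molecule, `CC(C)([C:1]1=[CH:4][C:8]1([F:6])[F:5])c1c(F)c(F)c(F)c(F)c1F`. It holds a three-membered ring. C1, C4 and C8 are the members of that ring. C8 has four neighbours here: C1, C4, F5 and F6. C4 has three: C1, C8 and its hydrogen. C1 also has three: C4, C8 and the carbon with the two methyl groups. The double bond of the ring is C4-C1, and C8 is the ring carbon outside it.

One set of geometries, optimised at B3LYP-D3(BJ)/def2-SVP, serves both levels; by reaction energy is meant the difference between the separate, relaxed molecules of the two sides; the comparison is of electronic energies in the gas phase. The reaction energy of this step is -54.7 kcal/mol at B3LYP/def2-SVP, -58.7 kcal/mol at B3LYP-D3(BJ)/def2-SVP: a shift of -4.0 kcal/mol. Over 239 counted steps of this class, the shift has a median of -4.7 kcal/mol, eight of ten from -7.8 kcal/mol to -3.3 kcal/mol; among those counted, this step lies inside that span. For a further step in this class, the estimate of the reaction energy at B3LYP-D3(BJ)/def2-SVP is the value at B3LYP/def2-SVP less 4.7 kcal/mol; the margin is 3.1 kcal/mol, as far as that span reaches from the median; what the margin covers is the shift's spread among the counted steps, not the error of either level. For this step the rule yields -54.7 kcal/mol less 4.7 kcal/mol, that is -59.4 kcal/mol; at B3LYP-D3(BJ)/def2-SVP the calculation gives -58.7 kcal/mol; the difference, 0.7 kcal/mol, is inside the margin. With the geometries unchanged, a better level, ωB97M-V/def2-TZVP, gives this step a reaction energy of -51.5 kcal/mol.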